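In `CC[N:6]=[N+:1]=[N-:2].Fc1ccccc1[C:9]#[CH:5]>>CC[n:6]1[n:1][n:2][c:9](-c2ccccc2F)[cH:5]1`, an ethyl group sits on N6 at one end of the azide chain N6, N1, N2, and N2 at the other end carries no substituent. On the alkyne, C9 bears a phenyl ring with a fluorine on the ring carbon next to the point of attachment, and C5 carries only a hydrogen.

As drawn, from left to right, this step is a 1,3-dipolar cycloaddition of an azide to an alkyne.

Two bonds form, N6-C5 and N2-C9, and the product has a five-membered ring made of N6, N1, N2, C9 and C5. In that ring C5 stands between N6 and C9 and keeps its hydrogen.

From these structures one would expect a plain alkyl azide to be an unactivated partner. The aryl ring on C9 might ease some charge build-up there. The forecaster reasoned that bending the linear azide and the linear alkyne toward the ring would cost the bulk of the barrier. The forecaster argued that the two molecules would exchange pi bonds for two new sigma bonds. It expected the new triazole ring to add further stabilisation, and it reasoned that the step should be exothermic.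

Now the climb itself. The level is ωB97M-V/def2-TZVP//B3LYP-D3(BJ)/def2-SVP in the gas phase, the energies are given in electronic energy and a barrier is counted from the separated molecules, unless something else is named. The climb comes out as a barrier of 19.7 kcal/mol above the separated molecules, in electronic energy at ωB97M-V/def2-TZVP//B3LYP-D3(BJ)/def2-SVP in the gas phase. The blind forecast of 25.0 kcal/mol for the barrier in electronic energy above the separated molecules at ωB97M-V/def2-TZVP//B3LYP-D3(BJ)/def2-SVP in the gas phase proved 5.3 kcal/mol too high.

The same structures can be put to other levels of theory. The barrier in electronic energy above the separated molecules in the gas phase, always with the saddle point and the minima on both sides as optimised at B3LYP-D3(BJ)/def2-SVP, comes to 14.5 kcal/mol at B3LYP-D3(BJ)/def2-SVP, 18.0 kcal/mol at M06-2X/6-31G(d), 22.1 kcal/mol at M06-2X/def2-TZVP, 17.2 kcal/mol at PBE0-D3(BJ)/def2-TZVP and 19.7 kcal/mol at ωB97M-V/def2-TZVP. Set out as shifts, going from B3LYP-D3(BJ)/def2-SVP to M06-2X/6-31G(d)//B3LYP-D3(BJ)/def2-SVP, in electronic energy in the gas phase, raises the barrier, counted from the separated molecules, by 3.5 kcal/mol. Next, going from B3LYP-D3(BJ)/def2-SVP to M06-2X/def2-TZVP//B3LYP-D3(BJ)/def2-SVP, in electronic energy in the gas phase, raises the barrier, counted from the separated molecules, by 7.6 kcal/mol. Then, going from B3LYP-D3(BJ)/def2-SVP to PBE0-D3(BJ)/def2-TZVP//B3LYP-D3(BJ)/def2-SVP, in electronic energy in the gas phase, raises the barrier, counted from the separated molecules, by 2.7 kcal/mol.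

Now the solvent models, acetonitrile first. At B3LYP-D3(BJ)/def2-SVP, in electronic energy, a conductor-like polarizable continuum model of acetonitrile in place of the gas phase raises the barrier, counted from the separated molecules, by 1.2 kcal/mol. At B3LYP-D3(BJ)/def2-SVP, in electronic energy, the SMD (solvation model based on density) continuum model of acetonitrile in place of the gas phase moves the barrier, counted from the separated molecules, by 0.0 kcal/mol: the two values count as about the same. Toluene comes next. At B3LYP-D3(BJ)/def2-SVP, in electronic energy, a conductor-like polarizable continuum model of toluene in place of the gas phase moves the barrier, counted from the separated molecules, by 0.8 kcal/mol: the two values count as about the same. At B3LYP-D3(BJ)/def2-SVP, in electronic energy, the SMD (solvation model based on density) continuum model of toluene in place of the gas phase moves the barrier, counted from the separated molecules, by 0.5 kcal/mol: the two values count as about the same.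

The step ends at the triazole. The path has a reaction energy of -69.9 kcal/mol between the minima at the two ends of the path, in electronic energy at ωB97M-V/def2-TZVP//B3LYP-D3(BJ)/def2-SVP in the gas phase. The geometry's level gives a reaction energy of -67.0 kcal/mol between the minima at the two ends of the path, in electronic energy at B3LYP-D3(BJ)/def2-SVP in the gas phase. The calculation also finds a reaction energy of -78.1 kcal/mol between the separate, relaxed molecules of the two sides, in electronic energy at ωB97M-V/def2-TZVP//B3LYP-D3(BJ)/def2-SVP in the gas phase. The blind forecast of -55.0 kcal/mol for the reaction energy in electronic energy between the separate, relaxed molecules of the two sides at ωB97M-V/def2-TZVP//B3LYP-D3(BJ)/def2-SVP in the gas phase proved 23.1 kcal/mol too high.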